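What is the barrier of the step `COC(C)(C)[C:5]#[CH:7].C[S:4][OH:6]>>COC(C)(C)/[CH:5]=[CH:7]/[S@@:4](C)=[O:6]` at each level of theory, and how far does it differ from level to level?

Two bonds have to be made, C5-H6 and C7-S4, and one has to be broken, O6-H6. As drawn, from left to right, this step is a syn addition of a sulfenic acid to an alkyne over five centres, giving the vinyl sulfoxide. In `[CH:7]#[C:5]C(C)(C)OC`, C5 and C7 are joined by a triple bond. C7 is the terminal carbon and carries its own hydrogen, while C5 carries the carbon with the two methyl groups and the methoxy group. In `C[S:4][OH:6]`, S4 carries a methyl group and O6, and O6 carries H6. In `COC(C)(C)/[CH:5]=[CH:7]/[S@@:4](C)=[O:6]`, C5 and C7 are joined by a double bond. C5 now bears the former H6, C7 bears S4, and S4 stands as the sulfur of the sulfoxide with O6 as its oxygen.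

The saddle point between these ends and the minima on both sides were optimised at B3LYP-D3(BJ)/def2-SVP, and every other level is a single point on those geometries. How high is the barrier at each of these levels? What reaction energy belongs to each? And by how much does each barrier differ from the one at the level of the geometry?

Unless something else is named, barriers are counted from the separated molecules and given in electronic energy, in the gas phase, at B3LYP-D3(BJ)/def2-SVP. For the step as optimised, the calculation gives a 7.6 kcal/mol barrier in electronic energy above the separated molecules at B3LYP-D3(BJ)/def2-SVP in the gas phase. Turning to the single points on those same structures, the first one gives a 4.7 kcal/mol barrier in electronic energy above the separated molecules at PBE0-D3(BJ)/def2-SVP//B3LYP-D3(BJ)/def2-SVP in the gas phase. Two single points then use one method with two basis sets. With the first of these basis sets, the saddle point carries a 13.2 kcal/mol barrier in electronic energy above the separated molecules at M06-2X/6-31G(d)//B3LYP-D3(BJ)/def2-SVP in the gas phase. With the second, the same saddle point carries a 14.0 kcal/mol barrier in electronic energy above the separated molecules at M06-2X/def2-TZVP//B3LYP-D3(BJ)/def2-SVP in the gas phase. The last single point yields a 13.0 kcal/mol barrier in electronic energy above the separated molecules at ωB97X-D/def2-TZVP//B3LYP-D3(BJ)/def2-SVP in the gas phase.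

Now the two ends of the step, the reactants and the vinyl sulfoxide, in the same order of levels. The optimisation itself yields a reaction energy of -27.1 kcal/mol in electronic energy between the separate, relaxed molecules of the two sides at B3LYP-D3(BJ)/def2-SVP in the gas phase. Then comes a reaction energy of -31.8 kcal/mol in electronic energy between the separate, relaxed molecules of the two sides at PBE0-D3(BJ)/def2-SVP//B3LYP-D3(BJ)/def2-SVP in the gas phase. The pair with the shared method has a reaction energy of -27.4 kcal/mol in electronic energy between the separate, relaxed molecules of the two sides at M06-2X/6-31G(d)//B3LYP-D3(BJ)/def2-SVP in the gas phase for its first basis set. Its second basis set has a reaction energy of -29.5 kcal/mol in electronic energy between the separate, relaxed molecules of the two sides at M06-2X/def2-TZVP//B3LYP-D3(BJ)/def2-SVP in the gas phase. The last entry is a reaction energy of -33.9 kcal/mol in electronic energy between the separate, relaxed molecules of the two sides at ωB97X-D/def2-TZVP//B3LYP-D3(BJ)/def2-SVP in the gas phase.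

What remains is how far each single point differs from the level of the geometry, and the order stays as before. Going from B3LYP-D3(BJ)/def2-SVP to PBE0-D3(BJ)/def2-SVP//B3LYP-D3(BJ)/def2-SVP, in electronic energy in the gas phase, lowers the barrier, counted from the separated molecules, by 2.9 kcal/mol. The pair with the shared method comes next, beginning with its first basis set. Going from B3LYP-D3(BJ)/def2-SVP to M06-2X/6-31G(d)//B3LYP-D3(BJ)/def2-SVP, in electronic energy in the gas phase, raises the barrier, counted from the separated molecules, by 5.6 kcal/mol. The second basis set of the pair is next. Going from B3LYP-D3(BJ)/def2-SVP to M06-2X/def2-TZVP//B3LYP-D3(BJ)/def2-SVP, in electronic energy in the gas phase, raises the barrier, counted from the separated molecules, by 6.4 kcal/mol. One single point remains. Going from B3LYP-D3(BJ)/def2-SVP to ωB97X-D/def2-TZVP//B3LYP-D3(BJ)/def2-SVP, in electronic energy in the gas phase, raises the barrier, counted from the separated molecules, by 5.4 kcal/mol.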